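Right, one step, taken slowly. I start at the reactant end of the path, with the two molecules as drawn. The step as drawn is `CO[B:8](OC)[CH2:3]/[CH:7]=[CH:4]\C.FC[CH:2]=[O:9]>>CO[B:8](OC)[O:9][C@@H:2](CF)[C@H:4](C)[CH:7]=[CH2:3]`. As drawn, from left to right, this step is an allylboration of an aldehyde.

I read the left side now. B8 carries two methoxy groups and is bonded to the methylene carbon C3. C3 is bonded to C7, and C7 is double-bonded to C4. C4 carries a methyl group. In the other molecule, C2 is the aldehyde carbon. It carries a fluoromethyl group and a hydrogen, and it is double-bonded to O9. Now the right side. O9 is bonded to B8 and to C2. C2 is bonded to C4. C3 is a methylene end, double-bonded to C7.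

I list what must change. C4-C2 forms. B8-O9 forms. C3-B8 breaks. So two bonds form and one breaks. C7-C3 rises to a double bond. C4-C7 drops to a single bond. O9-C2 drops to a single bond.

I fix my terms next. By bond order is meant the Wiberg bond order in the IAO basis. Unless something else is named, an energy here is an electronic energy at B3LYP-D3(BJ)/def2-SVP in the gas phase, and a barrier is counted from the complex of the two partners.

Now I follow the path. The atoms to watch are B8 and O9, C4 and C2, and C3 in its bond to B8. 25% into the stretch of the path in which the bonds change, the electronic energy at B3LYP-D3(BJ)/def2-SVP in the gas phase stands at 8.4 kcal/mol above the complex of the two partners; C4-C2 is 2.68 Å long (bond order 0.08), B8-O9 is 1.89 Å long (0.34), C3-B8 is 1.64 Å long (0.86).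

Where does the transition state lie? The transition state lies at 53% of the stretch of the path in which the bonds change. In that structure the reacting atoms form a ring of six atoms, and the ring is a boat. I want its height next. The calculation gives an 11.7 kcal/mol barrier in electronic energy above the complex of the two partners at B3LYP-D3(BJ)/def2-SVP in the gas phase. Beside it stands a 15.1 kcal/mol barrier in electronic energy above the complex of the two partners at ωB97M-V/def2-TZVP//B3LYP-D3(BJ)/def2-SVP in the gas phase.

At that saddle point, which new bond has come further? At the transition state, C4-C2 is less advanced than B8-O9. And how far have the bond changes come on the whole there? Judged by how far the bond changes have come at the transition state, 41% on average (under 40% early, over 60% late), the transition state is central; the per cent of the stretch says where it lies on the way, which is another measure.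

Now I set C3-B8 against B8-O9. Do these two change together or one after the other? Along the path B8-O9 changes before C3-B8. B8-O9 is half changed at 42% of the stretch of the path in which the bonds change, and C3-B8 is half changed at 65% of that stretch. The path has a single stage.

I keep going along the path. The bonds to read are again C4-C2, B8-O9 and C3-B8. 99% into the stretch of the path in which the bonds change, the electronic energy at B3LYP-D3(BJ)/def2-SVP in the gas phase stands at 19.4 kcal/mol below the complex of the two partners; C4-C2 is 1.59 Å long (bond order 0.92), B8-O9 is 1.38 Å long (1.05), C3-B8 is 2.42 Å long (0.08). One caution: the point at 99% of that stretch is not the path's end: its energy stands 18.5 kcal/mol above the minimum at the product end of the path. For the step, the calculation gives a -37.9 kcal/mol reaction energy in electronic energy between the minima at the two ends of the path at B3LYP-D3(BJ)/def2-SVP in the gas phase.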